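The reactant `C[C@H:4]([OH:7])[C:1](O)(O)[O:6]O` has two neighbouring carbons that matter. C4 bears a methyl group, a hydrogen and the hydroxyl oxygen O7. C1, joined to C4, bears two hydroxyl groups and the hydroperoxyl group, whose inner oxygen is O6. In the product `C[C@@H](OO)C(O)(O)O` the two oxygens have changed places. With labels, the step is `C[C@H:4]([OH:7])[C:1](O)(O)[O:6]O>>C[C@@H:4]([O:6]O)[C:1](O)(O)[OH:7]`.

Which bonds must change? C1-O6 breaks and C4-O7 breaks, while C1-O7 forms and C4-O6 forms. The four reacting atoms C1, O6, C4 and O7 make up a ring of four atoms at the transition state.

What would one expect from the structures alone? The forecaster reasoned that the hydroperoxyl group should leave C1 readily, and that the two hydroxyl groups on C1 would support the carbon it leaves. It reasoned that O7 would then lean across to C1 while still attached to C4, so that C1-O7 would change before C4-O7. The forecaster pictured a path in two stages: a loosening at C1 with O7 bridging would come at the start, and the C4 end would reorganise afterwards. The forecaster judged reactant and product to be close in energy, so it expected a central transition state. For the barrier it expected a cost from charge separation and from the bridged four-centre arrangement, and it guessed its value on those grounds.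

Now the path itself, and two conventions for it. For the energies, the level is B3LYP-D3(BJ)/def2-SVP in the gas phase and the energies are given in electronic energy, unless something else is named; a barrier is counted from the minimum at the reactant end of the path. For the bonds, the bond orders are of Wiberg's kind, in the IAO basis and the charges are IAO charges.

Where do the four atoms stand near the reactant end? The thing to look at is the pair of bonds at C1 and C4 that are to break, set against the two contacts across the ring. In the calculation, 3% into the stretch of the path in which the bonds change, the electronic energy at B3LYP-D3(BJ)/def2-SVP in the gas phase stands at 13.3 kcal/mol above the minimum at the reactant end of the path; C1-O7 is 2.38 Å long (bond order 0.04), C4-O6 is 2.44 Å long (0.02), C1-O6 is 1.71 Å long (0.66), C4-O7 is 1.41 Å long (0.97).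

How do the four bonds pace one another from there? For the hydroperoxyl oxygen against the hydroxyl oxygen at C1, along the path C1-O7 lags behind C1-O6. For the two breaking bonds, along the path C1-O6 changes before C4-O7. As for the two forming bonds, along the path C1-O7 and C4-O6 change together.

That leaves the pair of bonds at O7. The blind forecast that C1-O7 would change before C4-O7 along the path has the bond orders leaning against it: at the transition state they put C4-O7 ahead, though it does not lead by enough on every measure for a firm call.

Does the path fall into separate parts? The forecast that the path would run in two stages does not hold: along the path the bonds change in one stage.

Where does the summit lie? On the computed path, the transition state comes at 62% of the stretch of the path in which the bonds change. At that place the ring of four atoms can be inspected bond by bond: 62% into the stretch of the path in which the bonds change, the electronic energy at B3LYP-D3(BJ)/def2-SVP in the gas phase stands at 66.5 kcal/mol above the minimum at the reactant end of the path; C1-O7 is 1.90 Å long (bond order 0.35), C4-O6 is 2.08 Å long (0.29), C1-O6 is 2.36 Å long (0.08), C4-O7 is 1.83 Å long (0.48). On its position, the blind forecast that the transition state would be central holds: judged by how far the bond changes have come, the transition state is central.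

How high is the summit? The path's own level yields a barrier in electronic energy above the minimum at the reactant end of the path at B3LYP-D3(BJ)/def2-SVP in the gas phase that comes to 66.5 kcal/mol. A single-point energy on the same geometries gives a barrier in electronic energy above the minimum at the reactant end of the path at ωB97M-V/def2-TZVP//B3LYP-D3(BJ)/def2-SVP in the gas phase that comes to 70.9 kcal/mol. Concerning the height, the blind forecast of 38.0 kcal/mol for the barrier in electronic energy above the minimum at the reactant end of the path at B3LYP-D3(BJ)/def2-SVP in the gas phase was 28.5 kcal/mol too low.

What remains is the product end, where the thing to look at is the two new bonds, from O7 to C1 and from O6 to C4, and the two old contacts across the ring. There, 97% into the stretch of the path in which the bonds change, the electronic energy at B3LYP-D3(BJ)/def2-SVP in the gas phase stands at 17.1 kcal/mol above the minimum at the reactant end of the path; C1-O7 is 1.54 Å long (bond order 0.83), C4-O6 is 1.56 Å long (0.85), C1-O6 is 2.45 Å long (0.02), C4-O7 is 2.22 Å long (0.04).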